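`[H]/N=[C:4](\[NH2:5])[C:2](C)(C)/[N:9]=[CH:7]\C`

Notes to self, same saddle point at other levels. C4 carries a doubly bonded nitrogen and the amino nitrogen N5, and N5 holds H5. C4 is bonded to C2, which bears two methyl groups and N9. N9 is double-bonded to C7, and C7 has a methyl group and one hydrogen of its own.

As drawn, the step is `[H]/N=[C:4](\[NH2:5])[C:2](C)(C)/[N:9]=[CH:7]\C>>C[CH2:7][N:9]=[C:2](C)C.N=[C:4]=[NH:5]`.

Reading across the arrow, H5 moves from N5 to C7: the C7-H5 bond forms and the N5-H5 bond breaks. C2-C4 breaks too. C4-N5 rises to a double bond, C2-N9 rises to a double bond, and C7-N9 drops to a single bond. C4 departs with both its nitrogens as `N=C=N`, and the remainder ends up as `CCN=C(C)C`. At the saddle point the reacting atoms form a ring of six atoms.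

The saddle point and the minima on both sides were optimised at B3LYP-D3(BJ)/def2-SVP in the gas phase. Every other level here is a single point on those structures.

Open questions: how high is the barrier at the level of the optimisation, what is the energy of the step between its two ends, and how far do these numbers differ at the other levels?

Unless something else is named, an energy here is an electronic energy at B3LYP-D3(BJ)/def2-SVP in the gas phase, and a barrier is counted from the minimum at the reactant end of the path. The level of the optimisation gives a barrier in electronic energy above the minimum at the reactant end of the path at B3LYP-D3(BJ)/def2-SVP in the gas phase that comes to 63.3 kcal/mol. Beside it stands a reaction energy of 6.9 kcal/mol in electronic energy between the minima at the two ends of the path at B3LYP-D3(BJ)/def2-SVP in the gas phase.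

Now the next level. Here the step has a barrier in electronic energy above the minimum at the reactant end of the path at B3LYP/def2-SVP//B3LYP-D3(BJ)/def2-SVP in the gas phase that comes to 62.8 kcal/mol. Its other number is a reaction energy of 2.3 kcal/mol in electronic energy between the minima at the two ends of the path at B3LYP/def2-SVP//B3LYP-D3(BJ)/def2-SVP in the gas phase.

That leaves the dispersion term, which gets a line of its own in these notes. At B3LYP-D3(BJ)/def2-SVP, in electronic energy, the D3(BJ) dispersion term moves the barrier, counted from the minimum at the reactant end of the path, by 0.4 kcal/mol, which counts as about the same.

The remaining level differs in functional and in basis set at once. There the calculation has a barrier in electronic energy above the minimum at the reactant end of the path at ωB97M-V/def2-TZVP//B3LYP-D3(BJ)/def2-SVP in the gas phase that comes to 73.1 kcal/mol. The two ends of the step are separated by a reaction energy of 10.2 kcal/mol in electronic energy between the minima at the two ends of the path at ωB97M-V/def2-TZVP//B3LYP-D3(BJ)/def2-SVP in the gas phase. Going from B3LYP-D3(BJ)/def2-SVP to ωB97M-V/def2-TZVP//B3LYP-D3(BJ)/def2-SVP, in electronic energy in the gas phase, raises the barrier, counted from the minimum at the reactant end of the path, by 9.9 kcal/mol.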